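Let us begin with what the forecaster could see, and what not. It had the two drawn structures, the list of bonds that change, the method and the question. It had no energy, no geometry and no bond order. We put the same material on the board: the reactant `O[C:6](OC[CH:2]=[CH2:9])([NH2:8])[CH3:1]` and the product `O[C:6](OC[CH:2]([CH3:9])[NH2:8])=[CH2:1]`.

We read the drawing together. C6 carries a hydroxyl group, the allyl ether oxygen, the amino nitrogen N8 and the methyl carbon C1. The other end of the tether is the alkene, with C2 inside and C9 at the terminus. In the step, C6-N8 breaks and C2-N8 forms, so the nitrogen moves from one carbon to the other. Likewise C1-H1 breaks and C9-H1 forms, so a methyl hydrogen moves to the terminal carbon. C6-C1 rises to a double bond, and C2-C9 drops to a single bond. The atoms H1, C1, C6, N8, C2 and C9 close a ring of six at the transition state.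

Now the forecast. The forecaster pictured a cyclic group transfer in which all of this happens in one pass. It reasoned that the methyl hydrogen sits on a carbon with nothing to help its departure, so that stretching this bond should cost a great deal before the new bond to the terminal carbon pays anything back. It thought that the bond from nitrogen to the tetrahedral carbon would have to be largely broken at the top, and that the lone pair would have to turn toward the alkene across a fairly rigid tether. The forecaster judged that the two oxygens on that carbon and the nucleophilic amine would offer only a weak push. It expected reactant and product to lie close in energy, so that no driving force would ease the climb. For the geometry, it expected the hydrogen to be roughly midway in its transfer, and it expected the forming bond from nitrogen to the alkene carbon to be still long. The forecaster concluded that bond making and bond breaking would be balanced, and that the transition state would therefore be central.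

We turn to the optimised saddle point and take the hydrogen as our starting question. Its old bond starts with a C1-H1 distance of 1.10 Å at the reactant end of the path, and the saddle point shows a C1-H1 distance of 1.43 Å at the transition state. The forecast of 1.40 Å for C1-H1 came out 0.03 Å too short, which counts as a hit. On the receiving side we find a C9-H1 distance of 1.51 Å.

Then the nitrogen. The calculation has a C2-N8 distance of 1.54 Å, against a C2-N8 distance of 1.46 Å at the product end of the path. For this distance, the blind forecast of 2.05 Å for C2-N8 at the transition state came out 0.51 Å too long. The bond that nitrogen must give up shows a C6-N8 distance of 1.58 Å, and it began with a C6-N8 distance of 1.43 Å at the reactant end of the path.

How high is the climb? A word on conventions before we write an energy: barriers are counted from the minimum at the reactant end of the path; unless something else is named they are given in electronic energy, in the gas phase, at ωB97M-V/def2-TZVP//B3LYP-D3(BJ)/def2-SVP. The computed path has a barrier of 68.8 kcal/mol in electronic energy above the minimum at the reactant end of the path at ωB97M-V/def2-TZVP//B3LYP-D3(BJ)/def2-SVP in the gas phase. The blind forecast of 49.0 kcal/mol for the barrier in electronic energy above the minimum at the reactant end of the path at ωB97M-V/def2-TZVP//B3LYP-D3(BJ)/def2-SVP in the gas phase came out 19.8 kcal/mol too low. Across the whole step we get a 5.2 kcal/mol reaction energy in electronic energy between the minima at the two ends of the path at ωB97M-V/def2-TZVP//B3LYP-D3(BJ)/def2-SVP in the gas phase. At this level and between these minima, the product lies further above the reactant than the forecaster expected.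

What remains is how far each bond has come at the top. Here we need one more convention: charges are IAO charges and bond orders are Wiberg bond orders in the IAO basis, at B3LYP-D3(BJ)/def2-SVP. For the nitrogen pair, C2-N8 has made 85% of its change in bond order at the transition state, while C6-N8 has made 25% of its change in bond order. So C6-N8 is less broken at the top than the forecaster expected. For the hydrogen pair, C1-H1 has made 49% of its change in bond order, and C9-H1 has made 46% of its change in bond order. The forecaster expected balance, but the nitrogen pair puts bond making ahead of bond breaking overall. We also note that on average the four forming and breaking bonds stand at 51% of their change in bond order. As to where the saddle point sits on the path, the blind forecast that the transition state would be central holds: this is a central transition state.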